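Look at what sits on the reacting atoms in `C[CH:7]=O.N=[C:4]=[NH:1]>>[H]/N=[CH:4]/[NH:1][C:7](C)=O`. On the left you have acetaldehyde: its carbonyl carbon C7 carries a methyl group, a doubly bonded oxygen and H7. Beside it stands carbodiimide, whose central carbon C4 has a double bond to each of two nitrogens, N1 and an unlabelled one, and each nitrogen bears one hydrogen. In this step a carbon-hydrogen bond forms, a carbon-nitrogen bond forms, a carbon-hydrogen bond breaks and a carbon-nitrogen double bond becomes a single bond; the steps of its class, steps that start from two molecules, taken from a public data set and computed anew, all share this pattern of bonds between the same elements. The class takes in which changing bonds share an atom and leaves out all else in a structure; in size the members go up to 9 non-hydrogen atoms. What happens to the hydrogen H7? C7-H7 breaks and C4-H7 forms: H7 passes from the carbonyl carbon of one molecule to the central carbon of the other. And N1? N1-C7 forms, which joins the two molecules, and N1-C4 drops to a single bond. Where do these changes meet? At the saddle point, N1, C4, H7 and C7 make up a ring of four atoms. What is new in the product? It is one open chain: N1 now bears the acetyl group beside its own hydrogen, and C4 now bears the former H7, N1 and a double bond to the unlabelled nitrogen. Electronic energies in the gas phase, barriers from the separated molecules; both levels on geometries from B3LYP-D3(BJ)/def2-SVP. This step's barrier is 53.2 kcal/mol at M06-2X/def2-TZVP and 52.6 kcal/mol at ωB97M-V/def2-TZVP: it moves by -0.6 kcal/mol. The class's own record, 32 steps computed alike: a median move of +0.1 kcal/mol, eight of ten from -1.1 kcal/mol to +0.7 kcal/mol: this step lies inside that span. In the median the class hardly moves, by +0.1 kcal/mol: what matters is the allowance; for a next step computed alike expect the barrier at ωB97M-V/def2-TZVP within 1.2 kcal/mol of its barrier at M06-2X/def2-TZVP plus the class's median: in the class itself that held for eight of ten or more of the steps. Taken as it is, this step's barrier at M06-2X/def2-TZVP misses the one at ωB97M-V/def2-TZVP by 0.6 kcal/mol; the sum with the median, 53.3 kcal/mol, is 0.7 kcal/mol off, within the allowance; for this one step adding the median widens the miss. This step is itself among the 32 steps counted.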